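The bonds to be made and broken stand in the labelled reaction `C[CH:7]=[O:4].C#[C:9][NH:5]C>>C#[C:9][O:4][CH:7](C)[NH:5]C`. Its class: steps of two public data sets, computed anew, in which bonds between the same elements form, break and change their order in the same pattern. Two bonds form, N5-C7 and C9-O4, and one breaks, N5-C9. C7-O4 drops to a single bond. One reactant, `C[CH:7]=[O:4]`, is acetaldehyde: C7 is its carbonyl carbon, double-bonded to O4, and it carries a methyl group and one hydrogen. O4 has no other neighbour. The other reactant, `C#[C:9][NH:5]C`, is a terminal alkyne with a nitrogen substituent: C9 is triply bonded to an end carbon that bears one hydrogen, and its remaining neighbour is N5. N5 is a secondary amine nitrogen, bearing one hydrogen and one methyl group besides C9. The step joins the two molecules into one, and every atom of both reactants is found in the product. No hydrogen changes its place: the hydrogen on N5, the hydrogen on C7 and the hydrogen at the end of the alkyne stay on the atoms that bear them as drawn. The carbon-carbon triple bond at C9 is drawn on both sides of the arrow, and both methyl groups stay where they are. At the saddle point the reacting atoms N5, C7, O4 and C9 form a ring of four atoms. In the product, `C#[C:9][O:4][CH:7](C)[NH:5]C`, O4 bridges C7 and C9, so the alkyne now bears oxygen in place of nitrogen. C7 is a saturated carbon that bears O4, N5, its methyl group and its hydrogen. Gas phase, electronic energies, barriers from the separated molecules; the geometries come from B3LYP-D3(BJ)/def2-SVP. Between B3LYP/def2-SVP and B3LYP-D3(BJ)/def2-SVP this step's barrier moves by -5.3 kcal/mol: from 47.7 kcal/mol to 42.4 kcal/mol. The 121 steps of its class computed alike show -5.4 kcal/mol in the median for that change, eight of ten between -7.3 kcal/mol and -4.1 kcal/mol: this step lies inside that span. The barrier at B3LYP/def2-SVP with the class's median added came within 1.9 kcal/mol of the barrier at B3LYP-D3(BJ)/def2-SVP in eight of ten or more of these steps: allow for as much on a next step of the class. On this step itself 47.7 kcal/mol with the median added gives 42.3 kcal/mol, 0.1 kcal/mol from the 42.4 kcal/mol at B3LYP-D3(BJ)/def2-SVP: within that allowance; with nothing added the two barriers lie 5.3 kcal/mol apart; this step is one of the 121 steps counted.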